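How high is the barrier of the step `Fc1cccc(/[CH:9]=[S+:8]/[O-:4])c1.FC(F)(F)[C:2]#[CH:3]>>Fc1cccc([C@@H:9]2[S:8][O:4][C:2](C(F)(F)F)=[CH:3]2)c1` at each level of theory applied to its saddle point, and what reaction energy does each level give?

The ring of reacting atoms at the saddle point has five members: C9, S8, O4, C2 and C3. On the left of the drawing, C9 carries a hydrogen and the fluorophenyl ring and is double-bonded to S8. S8 bears a formal positive charge and is joined to O4, which bears a formal negative charge. In the second molecule, C3 carries a hydrogen and C2 carries the trifluoromethyl group. Two bonds form: C9-C3 and O4-C2. C9-S8 drops to a single bond. C3-C2 is drawn triple on the left and double on the right. As drawn, from left to right, this step is a 1,3-dipolar cycloaddition of a sulfine (a thiocarbonyl oxide) to an alkyne.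

The saddle point and the minima on both sides were optimised at B3LYP-D3(BJ)/def2-SVP, and every other level enters as a single point on those structures. Two questions stay open. How high is the barrier at each level, and how far does each single-point barrier stand from the number at the level of the optimisation?

What follows is electronic energy at B3LYP-D3(BJ)/def2-SVP in the gas phase wherever nothing else is named, with each barrier counted from the separated molecules. The structures as optimised carry a barrier in electronic energy above the separated molecules at B3LYP-D3(BJ)/def2-SVP in the gas phase that comes to 8.4 kcal/mol. Taking the levels name by name, a single point on the same structures yields a barrier in electronic energy above the separated molecules at ωB97X-D/def2-SVP//B3LYP-D3(BJ)/def2-SVP in the gas phase that comes to 12.5 kcal/mol. The next basis set under that name yields a barrier in electronic energy above the separated molecules at ωB97X-D/def2-TZVP//B3LYP-D3(BJ)/def2-SVP in the gas phase that comes to 20.3 kcal/mol. Another name enters with a barrier in electronic energy above the separated molecules at M06-2X/6-311+G(d,p)//B3LYP-D3(BJ)/def2-SVP in the gas phase that comes to 12.2 kcal/mol. The remaining level gives a barrier in electronic energy above the separated molecules at PBE0-D3(BJ)/def2-TZVP//B3LYP-D3(BJ)/def2-SVP in the gas phase that comes to 14.4 kcal/mol.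

Now the other end of the path: where does the product lie against the two starting molecules? The structures as optimised carry a reaction energy in electronic energy between the separate, relaxed molecules of the two sides at B3LYP-D3(BJ)/def2-SVP in the gas phase that comes to -65.8 kcal/mol. The series of single points opens with a reaction energy in electronic energy between the separate, relaxed molecules of the two sides at ωB97X-D/def2-SVP//B3LYP-D3(BJ)/def2-SVP in the gas phase that comes to -71.8 kcal/mol. Next in the series stands a reaction energy in electronic energy between the separate, relaxed molecules of the two sides at ωB97X-D/def2-TZVP//B3LYP-D3(BJ)/def2-SVP in the gas phase that comes to -53.6 kcal/mol. Then comes a reaction energy in electronic energy between the separate, relaxed molecules of the two sides at M06-2X/6-311+G(d,p)//B3LYP-D3(BJ)/def2-SVP in the gas phase that comes to -65.7 kcal/mol. The series closes with a reaction energy in electronic energy between the separate, relaxed molecules of the two sides at PBE0-D3(BJ)/def2-TZVP//B3LYP-D3(BJ)/def2-SVP in the gas phase that comes to -56.8 kcal/mol.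

That leaves the second question, taken in the same order of levels. To begin, going from B3LYP-D3(BJ)/def2-SVP to ωB97X-D/def2-SVP//B3LYP-D3(BJ)/def2-SVP, in electronic energy in the gas phase, raises the barrier, counted from the separated molecules, by 4.2 kcal/mol. Next, going from B3LYP-D3(BJ)/def2-SVP to ωB97X-D/def2-TZVP//B3LYP-D3(BJ)/def2-SVP, in electronic energy in the gas phase, raises the barrier, counted from the separated molecules, by 12.0 kcal/mol. Then, going from B3LYP-D3(BJ)/def2-SVP to M06-2X/6-311+G(d,p)//B3LYP-D3(BJ)/def2-SVP, in electronic energy in the gas phase, raises the barrier, counted from the separated molecules, by 3.8 kcal/mol. Finally, going from B3LYP-D3(BJ)/def2-SVP to PBE0-D3(BJ)/def2-TZVP//B3LYP-D3(BJ)/def2-SVP, in electronic energy in the gas phase, raises the barrier, counted from the separated molecules, by 6.1 kcal/mol.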